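`[H]/N=[C:6](\[O:3][CH:9]=C)[NH2:8]`

Four atoms, O3, C6, N8 and C9, make up the ring of reacting atoms at the saddle point. In the reactant `[H]/N=[C:6](\[O:3][CH:9]=C)[NH2:8]` the central carbon C6 carries an imine nitrogen, the amino nitrogen N8 and the oxygen O3, and O3 is bonded to the vinyl carbon C9. The products are `N=[C:6]=[O:3]` and `C=[CH:9][NH2:8]`, so the vinyl group has to pass from oxygen to nitrogen while the central carbon lets the nitrogen go. Read off the drawn structures, N8-C9 forms, C9-O3 breaks and C6-N8 breaks. C6-O3, drawn single in the reactant, rises to a double bond in the product that keeps C6. All of this belongs to the same step.

The saddle point and the minima on both sides of it were optimised at B3LYP-D3(BJ)/def2-SVP in the gas phase. Every other level enters as a single point on those structures. Before any energy the convention is needed: energies are given in electronic energy at B3LYP-D3(BJ)/def2-SVP in the gas phase, unless something else is named, and a barrier is counted from the minimum at the reactant end of the path.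

How far does the barrier of this step depend on the level at which the energy is evaluated? What does the dispersion term do to it? What does each of the two levels with the triple-zeta basis set do to it?

The shifts come before the barriers, and each is counted from the level of the geometry. The dispersion term is taken up at the start: at B3LYP-D3(BJ)/def2-SVP, in electronic energy, the D3(BJ) dispersion term moves the barrier, counted from the minimum at the reactant end of the path, by 0.5 kcal/mol, which counts as about the same. For the next level, the calculation finds that going from B3LYP-D3(BJ)/def2-SVP to M06-2X/def2-TZVP//B3LYP-D3(BJ)/def2-SVP, in electronic energy in the gas phase, raises the barrier, counted from the minimum at the reactant end of the path, by 2.1 kcal/mol. For the remaining level, going from B3LYP-D3(BJ)/def2-SVP to ωB97M-V/def2-TZVP//B3LYP-D3(BJ)/def2-SVP, in electronic energy in the gas phase, moves the barrier, counted from the minimum at the reactant end of the path, by 0.6 kcal/mol, which counts as about the same.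

The barriers themselves are taken in the same order of levels. How high is the saddle point of this four-atom exchange at each of them? With the energies evaluated level by level, the barrier in electronic energy above the minimum at the reactant end of the path in the gas phase, always with the saddle point and the minima on both sides as optimised at B3LYP-D3(BJ)/def2-SVP, comes to 57.3 kcal/mol at B3LYP-D3(BJ)/def2-SVP, 57.7 kcal/mol at B3LYP/def2-SVP, 59.4 kcal/mol at M06-2X/def2-TZVP and 56.7 kcal/mol at ωB97M-V/def2-TZVP.

What remains is the energy between the two ends of the path, where the reactant stands against the pair of products. At the level of the geometry the computation yields a reaction energy in electronic energy between the minima at the two ends of the path at B3LYP-D3(BJ)/def2-SVP in the gas phase that comes to -4.7 kcal/mol. With the dispersion term left out, the result is a reaction energy in electronic energy between the minima at the two ends of the path at B3LYP/def2-SVP//B3LYP-D3(BJ)/def2-SVP in the gas phase that comes to -5.9 kcal/mol. The third level in the order has a reaction energy in electronic energy between the minima at the two ends of the path at M06-2X/def2-TZVP//B3LYP-D3(BJ)/def2-SVP in the gas phase that comes to -3.1 kcal/mol. The fourth level returns a reaction energy in electronic energy between the minima at the two ends of the path at ωB97M-V/def2-TZVP//B3LYP-D3(BJ)/def2-SVP in the gas phase that comes to -4.2 kcal/mol.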